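Looking at what sits on the reacting atoms in `CC(=O)[N-:1]/[N+:4](C)=[N:3]/C.COC(=O)O[CH:9]=[CH2:5]>>COC(=O)O[C@@H:9]1[N:3](C)[N:4](C)[N:1](C(C)=O)[CH2:5]1`, we see an acetyl group on N1, which bears the formal negative charge. Next to it stands N4, with a methyl group and the formal positive charge, and N4 is double-bonded to N3, which bears a methyl group of its own. On the alkene, C9 carries the methoxycarbonyloxy group and C5 is a bare methylene end. So N1-C5 forms and N3-C9 forms, while N3-N4 drops to a single bond and C9-C5 drops to a single bond. The product is a five-membered ring of three nitrogens and two carbons.

The step drawn here, read from left to right, is a 1,3-dipolar cycloaddition of an azimine to an alkene.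

From these structures the forecaster reasoned that the acetyl group would spread the negative charge and make the dipole less nucleophilic. It reasoned that neither partner was strongly activated, and it expected a barrier above that of a dipole meeting a strongly polarized alkene. The forecaster argued that lost conjugation in the dipole and repelling lone pairs on three adjacent nitrogens would make the reaction less exothermic than a carbon-rich ring closure. It still expected two new single bonds to make the step clearly downhill.

Now we need numbers. What follows is electronic energy at ωB97M-V/def2-TZVP on geometries from B3LYP-D3(BJ)/def2-SVP in the gas phase wherever nothing else is named, with each barrier counted from the separated molecules. Our starting value is an 11.8 kcal/mol barrier in electronic energy above the separated molecules at ωB97M-V/def2-TZVP//B3LYP-D3(BJ)/def2-SVP in the gas phase. The blind forecast of 18.0 kcal/mol for the barrier in electronic energy above the separated molecules at ωB97M-V/def2-TZVP//B3LYP-D3(BJ)/def2-SVP in the gas phase came out 6.2 kcal/mol too high.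

Let us walk up the ladder of energies, keeping the same saddle point. The next rung is a 13.8 kcal/mol barrier in electronic energy with zero-point energy above the separated molecules at ωB97M-V/def2-TZVP//B3LYP-D3(BJ)/def2-SVP in the gas phase. Then comes a 12.6 kcal/mol barrier in enthalpy above the separated molecules at ωB97M-V/def2-TZVP//B3LYP-D3(BJ)/def2-SVP in the gas phase. After that we reach a 29.1 kcal/mol barrier in free energy (harmonic, 1 atm) above the separated molecules at ωB97M-V/def2-TZVP//B3LYP-D3(BJ)/def2-SVP in the gas phase.

The treatment of low modes after Grimme gives each vibration an entropy between that of a harmonic oscillator and that of a free rotor, closer to the rotor the softer the vibration, and it leaves zero-point energy and enthalpy harmonic. With it we write down a 29.0 kcal/mol barrier in free energy (low modes after Grimme, 1 atm) above the separated molecules at ωB97M-V/def2-TZVP//B3LYP-D3(BJ)/def2-SVP in the gas phase. Turning to the standard state, we arrive at a 27.2 kcal/mol barrier in free energy (harmonic, 1 M) above the separated molecules at ωB97M-V/def2-TZVP//B3LYP-D3(BJ)/def2-SVP in the gas phase. The low-mode treatment on that standard state brings us to a 27.1 kcal/mol barrier in free energy (low modes after Grimme, 1 M) above the separated molecules at ωB97M-V/def2-TZVP//B3LYP-D3(BJ)/def2-SVP in the gas phase.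

Now we move our zero to the minimum at the reactant end of the path, where the two partners already sit together. From there the calculation has an 18.3 kcal/mol barrier in electronic energy above the complex of the two partners at ωB97M-V/def2-TZVP//B3LYP-D3(BJ)/def2-SVP in the gas phase. On the free-energy rung we write a 22.7 kcal/mol barrier in free energy (harmonic, 1 M) above the complex of the two partners at ωB97M-V/def2-TZVP//B3LYP-D3(BJ)/def2-SVP in the gas phase.

Where does the step lead? The path has a reaction energy in electronic energy between the minima at the two ends of the path at B3LYP-D3(BJ)/def2-SVP in the gas phase that comes to -33.3 kcal/mol. It also has a reaction energy in electronic energy between the minima at the two ends of the path at ωB97M-V/def2-TZVP//B3LYP-D3(BJ)/def2-SVP in the gas phase that comes to -39.1 kcal/mol. The two sides have a reaction energy in electronic energy between the separate, relaxed molecules of the two sides at ωB97M-V/def2-TZVP//B3LYP-D3(BJ)/def2-SVP in the gas phase that comes to -56.0 kcal/mol. The blind forecast of -26.0 kcal/mol for the reaction energy in electronic energy between the separate, relaxed molecules of the two sides at ωB97M-V/def2-TZVP//B3LYP-D3(BJ)/def2-SVP in the gas phase came out 30.0 kcal/mol too high.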